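Which bonds change in this step, and what does each reacting atom bear once it is over?

Take the structures as drawn: `c1ccc(O[C@H:3]([CH:8]=[CH2:1])[O:5][C:9]#[N:2])cc1>>c1ccc(O/[CH:3]=[CH:8]/[CH2:1][N:2]=[C:9]=[O:5])cc1`. In the reactant, C3 carries one hydrogen and three groups: a phenoxy group, a vinyl group made up of C8 and C1, and the oxygen O5. The configuration at C3 is drawn as a defined one. O5 links C3 to C9, and C9 is bound to N2 by a triple bond, so a cyano group sits on O5. Next to C3, the vinyl carbon C8 bears one hydrogen, and the terminal carbon C1 bears two. The phenoxy oxygen and its benzene ring stand on C3, and none of their bonds is among those that change.

The step drawn here, read from left to right, is a [3,3]-sigmatropic rearrangement of an allylic cyanate or thiocyanate to an isocyanate or isothiocyanate.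

Six atoms take part, and in the reactant they form an open chain: C1, C8, C3, O5, C9, N2. The two ends of this chain become bonded, as N2-C1 forms. In the middle of the chain, O5-C3 breaks. Those are the one bond made and the one bond lost; the other four bonds of the chain stay in place and change their order. C3-C8 rises to a double bond, and C8-C1 drops to a single bond. C9-O5 rises to a double bond, and N2-C9, a triple bond in the reactant, drops to a double bond. At the saddle point, the reacting atoms form a ring of six atoms. The product carries an isocyanate group on C1, which is now a methylene carbon, and the phenoxy group stands on C3, now an alkene carbon with its double bond drawn E.

B3LYP-D3(BJ)/def2-SVP, gas phase, for energies, geometries and harmonic frequencies alike; in this class one molecule passes through the saddle point, and both barriers count from the reactant at its lowest located minimum. Vibrations keep half a quantum each even at absolute zero: the zero-point energy; its change on the way to the saddle point goes into the barrier. In electronic energy 7.9 kcal/mol, with zero-point energy 7.1 kcal/mol: this reaction's correction comes to -0.8 kcal/mol. Four in five of 168 counted reactions of the class show a correction from -1.4 kcal/mol to -0.6 kcal/mol, median -0.9 kcal/mol. Taking 0.9 kcal/mol off the electronic barrier of each of these reactions gave the one with zero-point energy to within 0.5 kcal/mol in at least four cases in five: the margin to keep. What the median correction gives here, 7.0 kcal/mol, misses the computed 7.1 kcal/mol by 0.1 kcal/mol: inside the margin.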